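`CC(C)(C)[C:5](=O)[O:6]/[C:8](C)=[CH:3]\[C:9](C(F)(F)F)=[O:1]>>CC(C)(C)[C:5](=O)[O:1]/[C:9](C(F)(F)F)=[CH:3]\[C:8](C)=[O:6]`

`C/[C:8](=[CH:3]/[C:9](C(F)(F)F)=[O:1])[O:6][C:5](=O)CC#N>>C[C:8](/[CH:3]=[C:9](/C(F)(F)F)[O:1][C:5](=O)CC#N)=[O:6]`

Each of the two reactions drawn here, read from left to right, is a 1,5-shift of an acyl group between the two oxygens of an enol ester of a 1,3-dicarbonyl compound.

The backbone is the same in both reactions: a three-carbon chain, C8, C3 and C9, with a methyl group on C8 and a trifluoromethyl group on C9. In each reactant, C9 is a ketone carbon with O1 as its carbonyl oxygen, and C3-C8 is the double bond of an enol. O6 is the enol oxygen on C8, and it carries an acyl group whose carbonyl carbon is C5.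

In the tert-butyl member and the cyanomethyl member alike, O1-C5 forms and O6-C5 breaks. As drawn, C3-C8 drops to a single bond and C9-C3 rises to a double bond. O1-C9 drops to a single bond and C8-O6 rises to a double bond.

The one group that changes is the group on C5. The tert-butyl member has a tert-butyl group there; the cyanomethyl member has a methylene carrying a cyano group. Either way, this group is bonded directly to a reacting atom, C5, which is the atom that trades O6 for O1. No bond within the group itself changes.

Each product is again an enol ester, with the acyl group now on O1. C9 is the enol carbon and still bears the trifluoromethyl group, while C8 has become a methyl ketone carbon with O6 as its carbonyl oxygen.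

For either member a barrier is the height above the reactant at its lowest located minimum; the energies in both media rest on the geometries optimised in the gas phase; at 1.0 kcal/mol or less a gap counts as too close to call; the numbers compared are electronic energies at B3LYP-D3(BJ)/def2-SVP.

In the gas phase, the tert-butyl member has a barrier of 12.2 kcal/mol and the cyanomethyl member one of 12.3 kcal/mol, a gap of 0.1 kcal/mol: too close to call.

For the tert-butyl member the barrier in a conductor-like polarizable continuum model of acetonitrile is 13.4 kcal/mol, for the cyanomethyl member it is 12.1 kcal/mol: the two lie 1.3 kcal/mol apart, and the cyanomethyl member has the lower barrier.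

Between the gas phase and the conductor-like model of acetonitrile the two barriers move by +1.2 kcal/mol (the tert-butyl member) and -0.2 kcal/mol (the cyanomethyl member); with its sign, as the cyanomethyl member's barrier less the tert-butyl member's, the gap reads +0.1 kcal/mol and then -1.3 kcal/mol: a move of 1.4 kcal/mol.

Taking the counted pairs of the class together, 311 pairs of 235 reactions, the median size of a barrier's move is 0.5 kcal/mol, that of a gap's move 0.3 kcal/mol; 0.8 kcal/mol or less is the move of eight gaps in ten; among the 175 pairs with a called gap in the gas phase the order is the same in the conductor-like model of acetonitrile for 149, the other way round for none and too close to call for 26; this pair is among those counted.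

Where a further pair of the class comes in, what the gap is in the gas phase serves as the estimate in the conductor-like model of acetonitrile, and eight of ten stay within 0.8 kcal/mol of that; against a gap's 0.3 kcal/mol, a barrier's own median move is 0.5 kcal/mol: more, but not twice as much; what is counted is what the change of medium does to a pair's gap, not the error of the continuum model.

This pair's own move of the gap, 1.4 kcal/mol, lies beyond the 0.8 kcal/mol that covers eight cases of ten; and an order that cannot be called in the gas phase is called in the conductor-like model of acetonitrile: the lower barrier is the cyanomethyl member's.

How often such an estimate holds was counted on some computed cases of the class; for further cases it may hold less often.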